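Look at which groups sit on the reacting atoms in the step as drawn: `C[C:7](=[S:3])[O:8][c:9]1cccc(F)c1>>C[C:7]([S:3][c:9]1cccc(F)c1)=[O:8]`. As drawn, from left to right, this step is a 1,3 shift of an aryl group from oxygen to sulfur in O-aryl thiono compounds. Where do you begin reading? Begin at C7, the carbon that carries a methyl group, a double bond to S3 and a single bond to O8. S3 is a terminal atom in this reactant, bonded to C7 alone. O8 is the bridge, with C7 on one side and C9 on the other. And C9, what is that? It is a carbon of a benzene ring, and both of its ring neighbours bear hydrogen. You will find one further substituent on that ring, a fluorine meta to C9. Now ask which bonds must change to turn this molecule into the one on the right. C9-O8 breaks and C9-S3 forms, which hands the ring from oxygen to sulfur. Between the same atoms, C7-S3 drops to a single bond and O8-C7 rises to a double bond. What is new in the product, then? You now have a thioester: S3 bridges C7 and the ring carbon C9, and O8 is a terminal carbonyl oxygen on C7. The two barriers told here count from the reactant at its lowest located minimum; in this class one molecule passes through the saddle point; all at B3LYP-D3(BJ)/def2-SVP, geometries and harmonic frequencies too, as an ideal gas at 298.15 K and 1 atm. A Gibbs free energy of activation adds to the electronic barrier the changes in zero-point energy, thermal enthalpy and, times minus the temperature, entropy. The electronic barrier of this step, 41.4 kcal/mol, becomes 40.7 kcal/mol in free energy: the correction amounts to -0.7 kcal/mol. 253 of this class's steps give a median correction of -1.1 kcal/mol; their middle four fifths span -1.8 kcal/mol to -0.4 kcal/mol; the step told here lies inside that range. A margin of 0.7 kcal/mol around the electronic barrier less 1.1 kcal/mol took in at least four in five of these steps: keep it for a further step. Here: 41.4 kcal/mol less 1.1 kcal/mol leaves 40.3 kcal/mol, against 40.7 kcal/mol computed: 0.4 kcal/mol apart, inside the margin.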